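I start with the drawing: `Br[C:2](=[CH2:6])[CH2:1][N:4]=[N+:9]=[N-:7]>>Br[C:2]([CH2:6][N:7]=[N+:9]=[N-:4])=[CH2:1]`. C1 is a methylene that carries the azide through N4. C2 carries the bromine and stands between C1 and C6. C6 is a terminal methylene, double-bonded to C2. N7 is the terminal nitrogen of the azide and holds the formal negative charge. N9, in the middle, holds the positive one. As drawn, from left to right, this step is a [3,3]-sigmatropic shift of an allylic azide (Winstein rearrangement). The molecules on the two sides of this step are the same, though atoms have changed places: the step is degenerate.

Now I list the changes. N7-C6 forms. N4-C1 breaks. C2-C6 drops to a single bond. C1-C2 rises to a double bond. In the product the formal negative charge stands on N4. The bromine stays on C2.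

So I have questions. How long are the two carbon-nitrogen bonds at the transition state? How far has the change gone there? What happens on the outer nitrogens? How high is the barrier? Where does the step end?

Lengths come next. The path opens with N4-C1 measuring 1.47 Å at the reactant end of the path and closes with N7-C6 measuring 1.47 Å at the product end of the path. The optimised transition state has 2.04 Å for N7-C6 and 2.04 Å for N4-C1 at the transition state.

I need a measure of progress, and here the charges are IAO charges and the bond orders are of Wiberg's kind, in the IAO basis, at B3LYP-D3(BJ)/def2-SVP. The transition state shows an N7-C6 bond order of 0.40 at the transition state and an N4-C1 bond order of 0.40. The two forming and breaking bonds have made 50% of their change in bond order on average. I turn to the carbon chain. There I find a C1-C2 bond order of 1.44 and a C2-C6 bond order of 1.44. N9-N7 and N4-N9 are drawn double on both sides. In the computed structure I see an N9-N7 bond order of 1.89 and an N4-N9 bond order of 1.89.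

What do the outer nitrogens carry? The reactant has -0.29 e on N4 at the reactant end of the path and -0.18 e on N7. The transition state has -0.27 e on N4 at the transition state and -0.27 e on N7.

Where does this point lie between the two ends? The saddle point is central. Is there any further stage to look for? The path has a single stage. What motion carries the molecule across the top? I find a single imaginary frequency of 396i cm-1. Of the stretching of the two forming and breaking bonds in the imaginary mode, N7-C6 makes up 50%.

Now the climb. Unless something else is named, barriers are counted from the reactant at its lowest located minimum and given in electronic energy with zero-point energy, in the gas phase, at ωB97M-V/def2-TZVP//B3LYP-D3(BJ)/def2-SVP. The calculation assigns the step a 27.4 kcal/mol barrier above the reactant at its lowest located minimum, in electronic energy with zero-point energy at ωB97M-V/def2-TZVP//B3LYP-D3(BJ)/def2-SVP in the gas phase. Where does it end? The computed step closes with a reaction energy that comes to 0.0 kcal/mol between the reactant and the product, each at its lowest located minimum, in electronic energy with zero-point energy at ωB97M-V/def2-TZVP//B3LYP-D3(BJ)/def2-SVP in the gas phase.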